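`CC(=O)[C:5]#[N+:4][N-:8]C.CC(=O)[C:6]#[CH:3]`

Two bonds have to be made on this board, C5-C6 and N8-C3, and we write them into `CC(=O)[C:5]#[N+:4][N-:8]C.CC(=O)[C:6]#[CH:3]>>CC(=O)[c:5]1[n:4][n:8](C)[cH:3][c:6]1C(C)=O`. Nothing has to be broken outright: no atom leaves either partner. Let us look at what the new bonds join. In `C[N-:8][N+:4]#[C:5]C(C)=O`, C5 carries an acetyl group and is triply bonded to N4, which bears the positive formal charge, while N8 bears the negative formal charge and a methyl group. In `[CH:3]#[C:6]C(C)=O`, C6 carries the other acetyl group and is triply bonded to C3, the terminal carbon. In the product `CC(=O)[c:6]1[cH:3][n:8](C)[n:4][c:5]1C(C)=O`, C5, N4, N8, C3 and C6 stand in a ring of five atoms, with an acetyl group on C5, another on C6 and the methyl group on N8.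

The step drawn here, read from left to right, is a 1,3-dipolar cycloaddition of a nitrile imine to an alkyne.

One saddle point lies between these two ends, and we want its height. Which kind of energy do we quote? From which zero do we count? How far apart do the answers lie?

Let us fix our convention: the level is ωB97M-V/def2-TZVP//B3LYP-D3(BJ)/def2-SVP in the gas phase, the energies are given in electronic energy and a barrier is counted from the separated molecules, unless something else is named. We begin with the bare electronic surface, where the calculation finds a barrier that comes to 3.2 kcal/mol in electronic energy above the separated molecules at ωB97M-V/def2-TZVP//B3LYP-D3(BJ)/def2-SVP in the gas phase. Now we put in the vibrations, one layer at a time. Zero-point energy brings us to a barrier that comes to 4.0 kcal/mol in electronic energy with zero-point energy above the separated molecules at ωB97M-V/def2-TZVP//B3LYP-D3(BJ)/def2-SVP in the gas phase. Enthalpy is the next layer, with a barrier that comes to 3.7 kcal/mol in enthalpy above the separated molecules at ωB97M-V/def2-TZVP//B3LYP-D3(BJ)/def2-SVP in the gas phase. Free energy comes next, and here we write a barrier that comes to 16.5 kcal/mol in free energy (harmonic, 1 atm) above the separated molecules at ωB97M-V/def2-TZVP//B3LYP-D3(BJ)/def2-SVP in the gas phase. We then take the low modes after Grimme, which leaves a barrier that comes to 17.2 kcal/mol in free energy (low modes after Grimme, 1 atm) above the separated molecules at ωB97M-V/def2-TZVP//B3LYP-D3(BJ)/def2-SVP in the gas phase.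

The standard state of a free energy for dissolved species is the fixed concentration to which every species is referred, in place of a fixed pressure. With that reference, the harmonic treatment stands at a barrier that comes to 14.6 kcal/mol in free energy (harmonic, 1 M) above the separated molecules at ωB97M-V/def2-TZVP//B3LYP-D3(BJ)/def2-SVP in the gas phase. Returning to the low modes after Grimme, we arrive at a barrier that comes to 15.3 kcal/mol in free energy (low modes after Grimme, 1 M) above the separated molecules at ωB97M-V/def2-TZVP//B3LYP-D3(BJ)/def2-SVP in the gas phase.

Every figure on the board so far starts from the separated molecules. The reactant end of the path, though, is a complex of the two partners, and that minimum is a zero of its own. From that complex we count a barrier that comes to 11.0 kcal/mol in electronic energy above the complex of the two partners at ωB97M-V/def2-TZVP//B3LYP-D3(BJ)/def2-SVP in the gas phase. The free-energy count from there comes out as a barrier that comes to 11.9 kcal/mol in free energy (low modes after Grimme, 1 M) above the complex of the two partners at ωB97M-V/def2-TZVP//B3LYP-D3(BJ)/def2-SVP in the gas phase. How far apart do the two zeros lie? Counted from the complex of the two partners the barrier in electronic energy at B3LYP-D3(BJ)/def2-SVP in the gas phase is 10.3 kcal/mol higher than counted from the separated molecules. One caution: in a basis of this size each partner borrows the other's basis functions once the two are close, which lowers the complex and the transition state by a few kcal/mol against the separated molecules (basis-set superposition).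

Where does the step lead? The path ends with a reaction energy that comes to -107.8 kcal/mol in electronic energy between the minima at the two ends of the path at B3LYP-D3(BJ)/def2-SVP in the gas phase. We close on a reaction energy that comes to -111.3 kcal/mol in electronic energy between the minima at the two ends of the path at ωB97M-V/def2-TZVP//B3LYP-D3(BJ)/def2-SVP in the gas phase.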